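In this sulfinate, does the carbon-oxygen bond go before the new carbon-sulfur bond is in place? The step as drawn: `C[S@:8](=O)[O:3][CH2:1][C:7](c1ccc([N+](=O)[O-])cc1)=[CH2:6]>>C[S@@:8](=O)([CH2:6][C:7](c1ccc([N+](=O)[O-])cc1)=[CH2:1])=[O:3]`. The step drawn here, read from left to right, is a [2,3] rearrangement of an allyl sulfinate to an allyl sulfone.

Reading the left side: S8 carries a methyl group, an oxo oxygen and O3, and O3 is joined to the methylene carbon C1. C1 is attached to C7, which bears the nitrophenyl ring and a double bond to the terminal methylene carbon C6. On the right, S8 is bound to C6, and O3 has become a second oxo oxygen on sulfur. So the bookkeeping goes like this: C6-S8 forms, C1-O3 breaks, C7-C1 rises to a double bond, C6-C7 drops to a single bond, and O3-S8 rises to a double bond. The reacting atoms S8, O3, C1, C7 and C6 form a ring of five atoms at the transition state.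

The drawing leaves the timing open. Is there an intermediate on the way? The path has a single stage.

How long are the two key bonds at the saddle point? The optimised structure has lengths of 2.51 Å for C6-S8 and 2.06 Å for C1-O3 at the transition state. For scale, the ends of the path have a C1-O3 distance of 1.43 Å at the reactant end of the path and a C6-S8 distance of 1.84 Å at the product end of the path.

How far has each bond come? By bond order is meant the Wiberg bond order in the IAO basis, by charge the IAO charge. The saddle point has a bond order of 0.25 for C6-S8 at the transition state and a bond order of 0.36 for C1-O3. C6-S8 has made 33% of its change in bond order, and C1-O3 has made 62% of its change in bond order. As for the sequence, along the path C6-S8 lags behind C1-O3.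

Where between reactant and product does this structure lie? The saddle point is central, and on average the two forming and breaking bonds stand at 48% of their change in bond order at the transition state.

What happens to the charge on the O3 and S8 pair, the link that stays intact throughout? On the oxygen side the calculation has a charge of -0.57 e on O3 at the reactant end of the path, against a charge of -0.76 e on O3 at the transition state. For sulfur the pair of values is a charge of 1.23 e on S8 at the reactant end of the path and a charge of 1.46 e on S8 at the transition state.

Now the energies. The level is B3LYP-D3(BJ)/def2-SVP in the gas phase and the energies are given in enthalpy, unless something else is named; a barrier is counted from the minimum at the reactant end of the path. How high is the climb? The calculation arrives at a barrier of 34.0 kcal/mol at B3LYP-D3(BJ)/def2-SVP in the gas phase, in enthalpy, above the minimum at the reactant end of the path.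

And where does the step end? The two ends of the path are separated by a reaction energy of 5.7 kcal/mol at B3LYP-D3(BJ)/def2-SVP in the gas phase, in enthalpy, between the minima at the two ends of the path. The def2-SVP basis is too small for the bonds of oxidised sulfur. This step's reaction energy is better taken from ωB97M-V/def2-TZVP, which on the same geometries gives -10.0 kcal/mol in enthalpy. In enthalpy the step is therefore downhill, not uphill.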